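`[C-:3]#[O+:1].C/C=[C:7](\N)[NH:2]O`

Student: When carbon monoxide goes in between C7 and N2, which bonds change, and how high is the barrier?

Tutor: Look at the drawings before anything else. The reactants are `[C-:3]#[O+:1]` and `C/C=[C:7](\N)[NH:2]O`, and the single product is `C/C=[C:7](\N)[C:3](=[O:1])[NH:2]O`. C7 is one end of a carbon-carbon double bond whose other end carries a methyl group. C7 also bears an amino group and, through N2, a hydroxylamino group; N2 itself carries one hydrogen and a hydroxyl group. In carbon monoxide, C3 is drawn with a negative formal charge and O1 with a positive one.

Set reactant and product side by side. In the product C3 sits between C7 and N2. So C3-C7 forms, N2-C3 forms, and N2-C7 breaks. The triple bond drawn between C3 and O1 is a double bond in the product. The three reacting atoms C3, C7 and N2 make a ring of three at the saddle point.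

What would one say from the structures alone? The forecaster pictured N2 giving its lone pair to C3 while C7 shifted from nitrogen to the carbonyl carbon. It reasoned that the bond from N2 to C3 would be largely made at the saddle point, so that what remained should look like a shift of C7 from one neighbour to the next. The forecaster thought that the breaking bond should be clearly stretched, and that the forming bond to C7 would still be long. The forecaster concluded that the breaking bond would have lost more bond order than the forming one had won. For the barrier, the forecaster argued that the triple bond of carbon monoxide would have to be given up, that C7 would have to go through a tight triangle, and that no metal or charge separation would help, so it expected a high value.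

Now the triangle itself. The calculation gives C3-C7 at 1.84 Å and N2-C3 at 1.50 Å and N2-C7 at 1.80 Å at the transition state. On the forming carbon-carbon bond: the forecast of 2.05 Å for C3-C7 is 0.21 Å longer than the calculated value. On the breaking bond: the forecast of 1.95 Å for N2-C7 is 0.15 Å longer than the calculated value and counts as a hit.

How far has each bond come? A word on the measures: the charges are IAO charges and the bond orders are of Wiberg's kind, in the IAO basis, at B3LYP-D3(BJ)/def2-SVP on the data set's geometries. The calculation finds that C3-C7 has made 51% of its change in bond order at the transition state, and N2-C7 has made 53% of its change in bond order. For the third side of the triangle, N2-C3 has made 75% of its change in bond order. On the two bonds at C7: the blind forecast that N2-C7 would be further along than C3-C7 at the transition state does not hold: at the transition state, N2-C7 and C3-C7 are about equally far along. Across the ring, the three forming and breaking bonds have made 59% of their change in bond order on average at the transition state, and the transition state is central. The carbonyl bond shows up as C3-O1 with a bond order of 1.77 at the transition state.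

Only now the energies, and a convention for them: what follows is electronic energy at B3LYP-D3/TZVP in the gas phase wherever nothing else is named, with each barrier counted from the separate reactants, each as the data set optimised it on its own. The RGD1 data set gives the energies, at B3LYP-D3/TZVP; ours, on the set's geometries, are the bond orders and charges, at B3LYP-D3(BJ)/def2-SVP; the set assigned the saddle point to this reaction with a trained classifier, and it reports no path followed from it at a DFT level. The calculation gives a barrier of 62.7 kcal/mol in electronic energy at B3LYP-D3/TZVP in the gas phase (above the separate reactants, each as the data set optimised it on its own). On the height: the blind forecast of 42.0 kcal/mol for the barrier in electronic energy at B3LYP-D3/TZVP in the gas phase (above the separate reactants, each as the data set optimised it on its own) lies 20.7 kcal/mol under the calculated value. Comparing the two sides, the calculation gives a reaction energy in electronic energy at B3LYP-D3/TZVP in the gas phase (between the molecules of the two sides, each as the data set optimised it on its own) that comes to -22.6 kcal/mol. For the way back, from the product to carbon monoxide and the diamine, the calculation gives a reverse barrier in electronic energy at B3LYP-D3/TZVP in the gas phase (above the product as the data set optimised it on its own) that comes to 85.4 kcal/mol.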